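The bonds to be made and broken carry their atom labels in the reaction as drawn: `C1CC([C@@H:5]2[C@H:11]3[CH:1]=[CH:8][C@H:10]([CH:7]=[CH:9]3)[CH2:4]2)C1>>[cH:8]1[cH:1][cH:11][cH:9][cH:7][cH:10]1.C1CC([CH:5]=[CH2:4])C1`. As drawn, from left to right, this step is a retro-Diels-Alder loss of an alkene from a bicyclooctadiene to an arene. On the left stands one molecule, a bicyclooctadiene bearing a cyclobutyl group. Its bridgehead atoms C10 and C11 are linked by three bridges of two carbons each: the alkene units C1-C8 and C7-C9 and the saturated unit C4-C5. On the right stand two molecules: benzene, its six-membered ring built from C8, C1, C11, C9, C7 and C10, and vinylcyclobutane, its alkene carbons being C5 and C4. Two bonds break, C11-C5 and C10-C4, and these cut the saturated bridge away from both bridgeheads. No pair of atoms that is unbonded on the left becomes bonded on the right. C4-C5 rises to a double bond. The single bonds C11-C1, C11-C9, C8-C10 and C10-C7 gain double-bond character, and C1-C8 and C7-C9 become ring bonds of benzene, drawn alike with them. The cyclobutyl group stands on C5, which also carries one hydrogen; C4 carries two hydrogens, and C10 and C11 carry one hydrogen each. C5, C10 and C11 are drawn as stereocentres in the reactant, and the products are drawn with none. The geometries, the harmonic frequencies and the energies all come from one level, B3LYP-D3(BJ)/def2-SVP in the gas phase; throughout this class one molecule becomes two; both reaction energies are taken between the separate, relaxed molecules of the two sides, the reactant side's energy being taken off the product side's. This step has an electronic reaction energy of -5.6 kcal/mol; with zero-point energy it stands at -9.2 kcal/mol: a correction of -3.6 kcal/mol. The correction is a change in zero-point energy, the energy that every vibration keeps even at absolute zero: where one molecule splits, some of its vibrations turn into translation and rotation of the two parts, which takes from the product side's zero-point energy. For the 8,144 computed steps of whatever class in which one molecule becomes two, the largest with 24 non-hydrogen atoms, the median of the corrections is -3.8 kcal/mol and four in five fall between -5.0 kcal/mol and -2.4 kcal/mol; a step of an unknown class can go by this: take 3.8 kcal/mol off its electronic reaction energy, give or take 1.4 kcal/mol. Narrowed to this class (149 counted steps) the median correction is -4.4 kcal/mol and four in five fall between -4.9 kcal/mol and -3.6 kcal/mol; this step lies at the upper end of that range. The class's rule gives a further step's reaction energy with zero-point energy as its electronic reaction energy less 4.4 kcal/mol, give or take 0.8 kcal/mol, that range's farthest reach from its median; it is the correction's spread that the margin measures: how accurate the reaction energy is at this level is another matter. The coarser rule, worked on this step, gives -9.4 kcal/mol where the calculation has -9.2 kcal/mol: 0.2 kcal/mol apart, inside the coarser rule's margin of 1.4 kcal/mol. With the class's median instead, -5.6 kcal/mol less 4.4 kcal/mol makes -10.0 kcal/mol, 0.8 kcal/mol away from the computed -9.2 kcal/mol, inside the class's margin of 0.8 kcal/mol; on this step the rule by the count of molecules is the closer of the two.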